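Let us write the step up and look at it: `C1C[N+:8]([O-:4])=[CH:3]C1.CO/[CH:7]=[CH:1]/C>>CO[C@H:7]1[C@H:3]2CCC[N:8]2[O:4][C@@H:1]1C`. On the left, C3 carries one hydrogen and is double-bonded to N8, and both sit in a five-membered ring. N8 also holds O4, with a formal plus on the nitrogen and a formal minus on the oxygen. On the alkene, C7 carries a methoxy group and C1 carries a methyl group. The step drawn here, read from left to right, is a 1,3-dipolar cycloaddition of a nitrone to an alkene. Reading across the arrow, we see two bonds form: C3-C7 and O4-C1. C3-N8 drops to a single bond, and C7-C1 drops to a single bond. In the product, C7 still has its methoxy group and C1 its methyl group, and the new ring of C3, C7, C1, O4 and N8 shares C3-N8 with the old ring.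

The saddle point and the minima on both sides are optimised at B3LYP-D3(BJ)/def2-SVP. At the saddle point the reacting atoms form a ring of five atoms, and the shape is exo. Endo and exo go by the alkene's methyl group here, and not by its ether group. How high is this barrier, and what separates the two sides in energy? And how far do those numbers differ when other levels are placed on the same structures?

The setting, unless another is named: electronic energy, B3LYP-D3(BJ)/def2-SVP, the gas phase, with a barrier measured from the separated molecules. For the climb, the calculation gives a barrier of 9.9 kcal/mol above the separated molecules, in electronic energy at B3LYP-D3(BJ)/def2-SVP in the gas phase. Between the two sides we write down a reaction energy of -26.1 kcal/mol between the separate, relaxed molecules of the two sides, in electronic energy at B3LYP-D3(BJ)/def2-SVP in the gas phase.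

Now we keep these structures and change the basis set. Here the climb comes out as a barrier of 15.9 kcal/mol above the separated molecules, in electronic energy at B3LYP-D3(BJ)/def2-TZVP//B3LYP-D3(BJ)/def2-SVP in the gas phase. The two sides stand at a reaction energy of -19.1 kcal/mol between the separate, relaxed molecules of the two sides, in electronic energy at B3LYP-D3(BJ)/def2-TZVP//B3LYP-D3(BJ)/def2-SVP in the gas phase. On the board that reads as a shift: set against B3LYP-D3(BJ)/def2-SVP, B3LYP-D3(BJ)/def2-TZVP//B3LYP-D3(BJ)/def2-SVP raises the barrier, counted from the separated molecules, by 6.0 kcal/mol; both barriers are in electronic energy in the gas phase.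

Next we change the functional and keep that basis set. These single points yield a barrier of 14.3 kcal/mol above the separated molecules, in electronic energy at PBE0-D3(BJ)/def2-TZVP//B3LYP-D3(BJ)/def2-SVP in the gas phase. For the two sides, we note a reaction energy of -27.2 kcal/mol between the separate, relaxed molecules of the two sides, in electronic energy at PBE0-D3(BJ)/def2-TZVP//B3LYP-D3(BJ)/def2-SVP in the gas phase. Set against B3LYP-D3(BJ)/def2-SVP, PBE0-D3(BJ)/def2-TZVP//B3LYP-D3(BJ)/def2-SVP raises the barrier, counted from the separated molecules, by 4.4 kcal/mol; both barriers are in electronic energy in the gas phase.

Our last level returns to the first basis set with another functional. The computed climb is a barrier of 12.3 kcal/mol above the separated molecules, in electronic energy at ωB97X-D/def2-SVP//B3LYP-D3(BJ)/def2-SVP in the gas phase. Across the arrow, we have a reaction energy of -32.8 kcal/mol between the separate, relaxed molecules of the two sides, in electronic energy at ωB97X-D/def2-SVP//B3LYP-D3(BJ)/def2-SVP in the gas phase. Set against B3LYP-D3(BJ)/def2-SVP, ωB97X-D/def2-SVP//B3LYP-D3(BJ)/def2-SVP raises the barrier, counted from the separated molecules, by 2.4 kcal/mol; both barriers are in electronic energy in the gas phase.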